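In `[CH:7]#[N+:6][NH-:3].COc1ccc(C[C:9]#[CH:8])cc1>>COc1ccc(C[c:9]2[cH:7][n:6][nH:3][cH:8]2)cc1`, C7-C9 forms between the carbon end of a three-atom chain and the inner carbon of a triple bond, N3-C8 forms between the nitrogen end of that chain and the outer carbon of the triple bond, and no bond breaks outright. The chain runs C7, N6, N3: C7 carries one hydrogen and is drawn triple-bonded to N6, which bears the positive formal charge, and N3 carries one hydrogen and the negative formal charge. The other molecule is an alkyne whose triple bond, C9-C8, stands at the end of its carbon chain: C8 carries one hydrogen, and C9 carries a methylene group that links it to a benzene ring with a methoxy group para to that link. The product holds a new five-membered pyrazole ring of C7, N6, N3, C8 and C9, and the formal charges are gone: C9 bears the methylene group, C7 and C8 one hydrogen each, N3 one hydrogen, and N6 none.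

A card (a summary in numbers, counted over reactions of one class) of this reaction's class rests on 33 reactions that we have computed ourselves; each is, as drawn, a 1,3-dipolar cycloaddition of a nitrile imine to an alkyne; all of them pair a nitrile imine with a terminal alkyne; where a reaction has more than one path, the card counts the one that bonds the substituted carbon of the alkyne to the carbon end of the dipole; each holds 10 to 15 non-hydrogen atoms in all. All energies here are electronic, at ωB97M-V/def2-TZVP//B3LYP-D3(BJ)/def2-SVP in the gas phase, and a barrier is measured from the separated molecules. From 1.5 kcal/mol to 9.4 kcal/mol run the middle eight tenths of the card's barriers; the median of all is 5.5 kcal/mol. With each member left out in turn, the median of the others misses its barrier by 2.3 kcal/mol on the mean and comes within two kcal/mol for 52% of them. Left out in its turn, this reaction is given 5.4 kcal/mol. Computed for this reaction itself, the barrier is 9.6 kcal/mol. Among the card's barriers this one lies over the upper end of the span that holds eight of ten. At 4.2 kcal/mol too low, the estimate's miss is larger than the card's mean error of 2.3 kcal/mol. At the saddle point, eight of ten of the card's reactions show C7-C9 at 2.32 Å to 2.47 Å; estimate 2.36 Å, calculation 2.31 Å; eight of ten of the card's reactions show N3-C8 at 2.28 Å to 2.45 Å; estimate 2.37 Å, calculation 2.42 Å.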